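Student: In `C/[N+:3]([O-:6])=[CH:2]/C#N.C[CH:5]=[S:9]>>C[N:3]1[O:6][C@H:5](C)[S:9][C@H:2]1C#N`, how far along its path does the saddle point lie, and does this step go with others of its class?

Tutor: Start with the bonds that have to be made and broken. Two new bonds have to be made: C2-S9 joins the carbon end of the nitrone to the sulfur, and O6-C5 joins the nitrone's oxygen to the thiocarbonyl carbon. Two drawn double bonds change as well: C2-N3 drops to a single bond, and S9-C5 drops to a single bond. N3-O6 is drawn as a single bond on each side of the arrow, and no bond is drawn as broken outright.

As drawn, from left to right, this step is a 1,3-dipolar cycloaddition of a nitrone to a thiocarbonyl group.

Now take the partners one at a time. The nitrone is `C/[N+:3]([O-:6])=[CH:2]/C#N`. Its N3 carries a formal positive charge and a methyl group, and O6, bound to N3 alone, carries the formal negative charge. C2, at the other end of this three-atom unit, carries one hydrogen and the cyano group, whose carbon stands directly on C2. The thiocarbonyl partner is `C[CH:5]=[S:9]`. Its C5 carries a methyl group and one hydrogen, and S9 is bound to C5 alone and bears nothing further. Of the reacting atoms, C2 and C5 are the two carbons, N3 is the nitrogen, O6 the oxygen and S9 the sulfur.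

The product is `C[N:3]1[O:6][C@H:5](C)[S:9][C@H:2]1C#N`. Read round its ring: N3, O6, C5, S9, C2 and back to N3, five atoms in all, with the formal charges gone. One methyl group stays on N3, the other on C5, and the cyano group stays on C2, while C2 and C5 each keep one hydrogen. C5 now stands between O6 and S9, and C2 stands between S9 and N3. Both carbons are drawn as stereocentres.

Between these two structures lies the saddle point, an endo transition state in which the reacting atoms form a ring of five atoms. From that saddle point the calculation follows the path down to both ends.

Energies are electronic, at B3LYP-D3(BJ)/def2-SVP in the gas phase, counted from the complex of the two partners; how far a bond has come means the share made of its change in Wiberg bond order between the path's two ends. 5.4 kcal/mol up to the saddle point, -14.5 kcal/mol from end to end of the path. The saddle point has C2-S9 at 2.54 Å (bond order 0.29) and O6-C5 at 2.00 Å (bond order 0.40). There the two forming bonds have come 36% of their way on the mean; in its class, 32 steps computed alike, the median is 34% and eight of ten lie between 28% and 39%: this step lies inside that span. These steps split at their median reaction energy, -15.2 kcal/mol: the more downhill half has its saddle points at a median of 32%, the other half at 37%: in this class the bonds have come less far at the saddle points of the more downhill steps; this step is of the less downhill half. The 154 classes computed alike, cut in three by their median reaction energies: in the most downhill third (-108.0 kcal/mol to -35.0 kcal/mol) the classes' saddle points lie at a median of 26%, in the middle third at 39%, in the third at the uphill end (-10.0 kcal/mol to +38.3 kcal/mol) at 51%; this step's class, at -15.2 kcal/mol, is of the middle third; for related steps textbooks know this direction, the more downhill the earlier the saddle point, as the Hammond postulate. On a next step of this step's class allow for 6 points to either side of the class's median: eight of ten or more of its steps lie within that; less far the more downhill that next step is.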